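The ring of five reacting atoms at the transition state draws on both partners of this step: `C/[N+:6]([O-:2])=[N:1]/C(F)(F)F.CC(=O)[C:5]#[CH:8]>>CC(=O)[C:5]1=[CH:8][O:2][N:6](C)[N:1]1C(F)(F)F`. Take the left partner atom by atom, `C/[N+:6]([O-:2])=[N:1]/C(F)(F)F`. O2, N6 and N1 make up a three-atom unit. N6 stands in the middle with a formal plus charge and a methyl group; O2 hangs on N6 with a formal minus charge; N1 is double-bonded to N6 and carries the trifluoromethyl group. The right partner, `CC(=O)[C:5]#[CH:8]`, is a ketone with a terminal triple bond. C5 carries the acetyl group and C8 carries the one hydrogen.

With those two drawings on the desk, the job is to pair up ends. The three-atom unit has two ends, O2 and N1, and the triple bond has two ends, C5 and C8. The drawn product settles the pairing: N1 meets C5, the carbon with the acetyl group, and O2 meets C8, the carbon with the hydrogen. So N1-C5 forms and O2-C8 forms, and those are the two new bonds of the step. N1-N6 drops to a single bond, and C5-C8 drops to a double bond. N6-O2 is drawn as a single line on both sides of the arrow.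

The formal charges on N6 and O2 are gone in `CC(=O)[C:5]1=[CH:8][O:2][N:6](C)[N:1]1C(F)(F)F`, which is a neutral ring. Walk round that ring as drawn: N1, N6, O2, C8, C5, and back to N1. Three heteroatoms stand in a row, and a carbon-carbon double bond completes the ring. The methyl group stays on N6, the trifluoromethyl group stays on N1, the acetyl group stays on C5, and C8 keeps its hydrogen. No atom leaves and no hydrogen moves, so this is a plain addition of one partner across the other, with every atom of both kept in the product.

The practical question for this step is the height of its barrier. Each number in a solvent rests on single points at the gas-phase geometries, in electronic energy at B3LYP-D3(BJ)/def2-SVP, and is set against the gas phase; the barrier is counted from the complex of the two partners; up to 0.5 kcal/mol counts as about the same. The calculation gives a barrier of 25.5 kcal/mol in the gas phase. In acetonitrile the conductor-like model raises the barrier by 0.2 kcal/mol and SMD raises it by 0.1 kcal/mol: both count as about the same as in the gas phase. In toluene the conductor-like model raises the barrier by 0.2 kcal/mol and SMD lowers it by 0.1 kcal/mol: both count as about the same as in the gas phase. In the conductor-like model the barrier comes out about the same in acetonitrile and in toluene: 0.0 kcal/mol apart. Charges are IAO charges. The labelled atoms are the nitrogens N1 and N6, the oxygen O2 and the triple-bond carbons C5 and C8; at them N1-C5 and O2-C8 form, N1-N6 drops to a single bond and C5-C8 drops to a double bond, and N6-O2 is drawn single on both sides. Signs aside, the labelled atoms bear 0.32 e less charge at the transition state than at the reactant end of the path. Of every 100 steps computed alike whose labelled atoms bear over 0.10 e less charge, signs aside, at the transition state, acetonitrile in the conductor-like model lowers the barrier in 31, leaves it about the same in 35 and raises it in 34: this step is one of the 35 with about the same barrier; in SMD acetonitrile leaves this step's barrier about the same.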